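`CO[C:3]([O:9][C@H:8](C(C)=O)[CH:4]=[CH2:7])=[CH2:1]`

C3 carries a methoxy group and O9, and its double bond runs to the methylene end C1: a ketene acetal. C8, on the other side of O9, carries a hydrogen, an acetyl group and a vinyl group made up of C4 and C7, with C7 as the methylene end, and it is a stereocentre as drawn. The step as drawn: `CO[C:3]([O:9][C@H:8](C(C)=O)[CH:4]=[CH2:7])=[CH2:1]>>CO[C:3](=[O:9])[CH2:1][CH2:7]/[CH:4]=[CH:8]\C(C)=O`. As drawn, from left to right, this step is a Claisen-type [3,3]-sigmatropic rearrangement of an allyl vinyl or allyl aryl ether, sulfide or amine. The product is an open chain with a methyl ester at one end and a methyl ketone at the other. C1-C7 forms, joining the two methylene ends, and O9-C8 breaks. C3-O9 rises to a double bond and C1-C3 drops to a single bond, giving the ester group, with O9 as its carbonyl oxygen. C4-C7 drops to a single bond and C8-C4 rises to a double bond. This new double bond is drawn cis, with C7 and the acetyl group on the same side, and C1 and C7 now form a two-carbon link between C3 and C4. Every barrier is taken from the reactant at its lowest located minimum; barriers are told in electronic energy, at B3LYP-D3(BJ)/def2-SVP; the geometries are those optimised in the gas phase, and a solvent model enters by single-point energies on them. The path computed for this step runs through the boat saddle point, though the chair is lower in energy. This step's barrier stands at 20.9 kcal/mol in the gas phase and at 20.8 kcal/mol in a conductor-like polarizable continuum model of toluene, and the shift is -0.1 kcal/mol. Taking the 2,229 counted steps of the class together, the median shift of the barrier is -0.6 kcal/mol; eight of ten lie between -1.1 kcal/mol and -0.1 kcal/mol; this step is one of the counted; it lies at the upper edge of that span. Where a further step of this class comes in, the barrier in the gas phase less 0.6 kcal/mol serves as the estimate of the one in the conductor-like model of toluene; the margin on that is 0.5 kcal/mol, the span's greatest distance from the median; no error of a continuum model is in that margin, only the spread of the shift; more than half of the median shift is margin here (0.5 kcal/mol of 0.6 kcal/mol): the direction carries to a further step, the size much less so. With this step's own numbers the rule reads 20.9 kcal/mol less 0.6 kcal/mol, or 20.3 kcal/mol, beside 20.8 kcal/mol computed in the conductor-like model of toluene; the gap, 0.5 kcal/mol, lies inside the margin; without the 0.6 kcal/mol of the rule the gap is 0.1 kcal/mol, the smaller of the two: here the 0.6 kcal/mol takes the estimate further off.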